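`CC(C)/[CH:2]=[S+:1]/[O-:4].C[C:8](C)=[CH:3]CC#N`

C2-C8 and O4-C3 are the two bonds that have to be made in `CC(C)/[CH:2]=[S+:1]/[O-:4].C[C:8](C)=[CH:3]CC#N>>CC(C)[C@@H:2]1[S:1][O:4][C@@H:3](CC#N)[C:8]1(C)C`. As drawn, from left to right, this step is a 1,3-dipolar cycloaddition of a sulfine (a thiocarbonyl oxide) to an alkene. This sulfine has two forms, and this step starts from the one with the larger group on carbon across from the oxygen; its barrier and reaction energy count from that form alone.

What does each molecule bring? The sulfine is a chain of three atoms: C2, S1 and O4. C2 is double-bonded to S1 and carries one hydrogen and an isopropyl group. S1 bears the formal positive charge and O4 the formal negative charge. The alkene has its double bond between C8 and C3. C8 carries two methyl groups; C3 carries one hydrogen and a cyanomethyl group.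

Which end of the alkene bonds to which end of the sulfine? C2, the carbon end of the sulfine, bonds to C8, the alkene carbon with the two methyl groups. O4 bonds to C3, the alkene carbon with the cyanomethyl group.

What becomes of the double bonds? C2-S1 drops to a single bond, and C8-C3 drops to a single bond.

What shape does the saddle point have? There the reacting atoms form a ring of five atoms, and the arrangement is exo, with the cyanomethyl group as the reference group.

What is new in the product? It holds a ring of C2, S1, O4, C3 and C8, free of formal charges, and C2 and C3 are now stereocentres.

The two barriers told here count from the separated molecules; in this class two molecules meet at the saddle point; all at B3LYP-D3(BJ)/def2-SVP, geometries and harmonic frequencies too, as ideal gases at 298.15 K and 1 atm each. To the electronic barrier are added the changes in zero-point energy and thermal enthalpy and the entropy term, which is minus the temperature times the change in entropy. The electronic barrier of this step, 7.9 kcal/mol, becomes 24.4 kcal/mol in free energy: the correction amounts to +16.5 kcal/mol. Taken alone the entropy term amounts to +15.8 kcal/mol; joining two freely moving molecules into one unit at the saddle point trades translation and rotation for vibration. +14.9 kcal/mol is the median correction over 491 of the class's steps, and +14.0 kcal/mol to +15.8 kcal/mol holds four in five of them; the step told here lies over that range. A margin of 0.9 kcal/mol around the electronic barrier plus 14.9 kcal/mol took in at least four in five of these steps: keep it for a further step. Applied here the rule yields 22.8 kcal/mol, the calculation 24.4 kcal/mol; that leaves 1.6 kcal/mol, which is outside the margin. Oxidised sulfur needs a larger basis than def2-SVP. B3LYP-D3(BJ)/def2-SVP puts this step's electronic barrier too low: on the same geometries ωB97M-V/def2-TZVP gives 20.2 kcal/mol.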